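`Fc1ccc([N:6]=[N+:5]=[N-:1])cc1.C1[CH:7]=[CH:2]1`

Notes to self, starting with the ring of five reacting atoms at the saddle point, N6, N5, N1, C2 and C7, where every bond change of this step happens: `Fc1ccc([N:6]=[N+:5]=[N-:1])cc1.C1[CH:7]=[CH:2]1>>Fc1ccc([N:6]2[N:5]=[N:1][C@@H:2]3C[C@H:7]23)cc1`.

The step drawn here, read from left to right, is a 1,3-dipolar cycloaddition of an azide to an alkene.

Now the partners, one at a time. The azide `[N-:1]=[N+:5]=[N:6]c1ccc(F)cc1` is para-fluorophenyl azide, a linear-drawn chain of three nitrogens. N6 is the inner nitrogen and carries the aryl ring. N5 is the central nitrogen, with a formal plus charge and bonds to N6 and N1 alone. N1 is the terminal nitrogen, with a formal minus charge and no substituent at all. The fluorine stands on the ring carbon para to the one bonded to N6, so it sits on no reacting atom and is separated from N6 by the aryl ring.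

The alkene `[CH:2]1=[CH:7]C1` is cyclopropene, a three-membered ring of C2, C7 and one methylene carbon. C2 and C7 share the double bond. Each bears one hydrogen and is bonded to that same methylene carbon. As drawn, the two alkene carbons are alike, so the labels here just keep track of which carbon meets which nitrogen.

The product `Fc1ccc([N:6]2[N:5]=[N:1][C@@H:2]3C[C@@H:7]32)cc1` is a bicycle with no formal charges. A five-membered ring of three nitrogens and two carbons shares the C2-C7 edge with the three-membered ring, which survives, methylene carbon included.

Bond by bond: two bonds form, and no bond breaks as drawn. N6-C7 forms, joining the aryl-bearing nitrogen to one alkene carbon. N1-C2 forms, joining the terminal nitrogen to the other. N6-N5 drops to a single bond. C7-C2 drops to a single bond. N1-N5 is drawn double on both sides of the arrow. In the product, N6 carries the aryl ring and has bonds to N5 and C7, while C2 and C7 each keep one hydrogen.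

A bond's progress is the share made of its change in Wiberg bond order from end to end of the path; the energies, electronic, in the gas phase, at B3LYP-D3(BJ)/def2-SVP, count from the complex of the two partners.

The step has a barrier of 13.9 kcal/mol and a reaction energy of -49.0 kcal/mol.

The saddle point has N6-C7 at 2.25 Å (bond order 0.25) and N1-C2 at 2.23 Å (bond order 0.28).

The 434 steps of its class, computed alike, have a median of 35% for how far the two forming bonds have come at the saddle point, and eight of ten lie between 26% and 39%; here it is 25% on the mean: this step lies at the lower edge of that span.

Cut in two at their median reaction energy, -21.0 kcal/mol, these steps part so: the more downhill half has its saddle points at a median of 34%, the other half at 37%: in this class the bonds have come less far at the saddle points of the more downhill steps; this step is of the more downhill half.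

Three classes, computed alike and ordered by their median reaction energies, each with that median and, behind it, the median of how far the bonds have come at its saddle points: 149 steps of the kind a 1,3-dipolar cycloaddition of a nitrile imine to an alkyne: -107.9 kcal/mol, 15%; this step's own class, 434 steps: -21.0 kcal/mol, 35%; 54 steps of the kind an ester pyrolysis (syn elimination of an acid from a carboxylic or carbonic ester): +9.6 kcal/mol, 53%.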